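Before trusting any barrier, look at what the drawing says. In `C=[C:5]([O:9]C)[NH:2][CH3:1]` the carbon C5 carries three things: a terminal methylene group through a double bond, the methoxy oxygen O9, and the nitrogen N2. N2 in turn bears one hydrogen and the methyl carbon C1, and H1 is one of the hydrogens on C1. The products are `C[OH:9]` and `C=[C-:5][NH+:2]=[CH2:1]`. Reading one side against the other, O9-H1 forms, C5-O9 breaks and C1-H1 breaks, so methanol leaves. The fragment that stays behind is drawn with a negative formal charge on C5 and a positive one on N2, and C1-N2 rises to a double bond. At the saddle point the reacting atoms C1, N2, C5, O9 and H1 form a ring of five atoms.

What has to be known next? A barrier is a number at some level, so the convention comes before anything else. The saddle point and the minima on both sides were optimised at B3LYP-D3(BJ)/def2-SVP, and every other level is a single point on those geometries. To fix the terms: unless something else is named, an energy here is an electronic energy at B3LYP-D3(BJ)/def2-SVP in the gas phase, and a barrier is counted from the minimum at the reactant end of the path.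

How high is the climb at the geometry's own level, and what do the other levels give? The calculation gives an 81.8 kcal/mol barrier in electronic energy above the minimum at the reactant end of the path at B3LYP-D3(BJ)/def2-SVP in the gas phase. With the dispersion term left out, it gives an 82.0 kcal/mol barrier in electronic energy above the minimum at the reactant end of the path at B3LYP/def2-SVP//B3LYP-D3(BJ)/def2-SVP in the gas phase. Next in line stands an 86.4 kcal/mol barrier in electronic energy above the minimum at the reactant end of the path at M06-2X/def2-TZVP//B3LYP-D3(BJ)/def2-SVP in the gas phase. The remaining level returns an 85.4 kcal/mol barrier in electronic energy above the minimum at the reactant end of the path at ωB97M-V/def2-TZVP//B3LYP-D3(BJ)/def2-SVP in the gas phase.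

And where does the path end, counted in energy? At the geometry's own level the calculation finds a reaction energy in electronic energy between the minima at the two ends of the path at B3LYP-D3(BJ)/def2-SVP in the gas phase that comes to 65.2 kcal/mol. The same question put to the second level brings a reaction energy in electronic energy between the minima at the two ends of the path at B3LYP/def2-SVP//B3LYP-D3(BJ)/def2-SVP in the gas phase that comes to 64.4 kcal/mol. The third level yields a reaction energy in electronic energy between the minima at the two ends of the path at M06-2X/def2-TZVP//B3LYP-D3(BJ)/def2-SVP in the gas phase that comes to 70.1 kcal/mol. The fourth yields a reaction energy in electronic energy between the minima at the two ends of the path at ωB97M-V/def2-TZVP//B3LYP-D3(BJ)/def2-SVP in the gas phase that comes to 70.5 kcal/mol.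

How much does the barrier move from level to level? As for the dispersion term, at B3LYP-D3(BJ)/def2-SVP, in electronic energy, the D3(BJ) dispersion term moves the barrier, counted from the minimum at the reactant end of the path, by 0.1 kcal/mol, which counts as about the same. For the third level the calculation finds that, set against B3LYP-D3(BJ)/def2-SVP, M06-2X/def2-TZVP//B3LYP-D3(BJ)/def2-SVP raises the barrier, counted from the minimum at the reactant end of the path, by 4.5 kcal/mol, both in electronic energy in the gas phase. For the fourth it finds that, set against B3LYP-D3(BJ)/def2-SVP, ωB97M-V/def2-TZVP//B3LYP-D3(BJ)/def2-SVP raises the barrier, counted from the minimum at the reactant end of the path, by 3.6 kcal/mol, both in electronic energy in the gas phase.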